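`O=c1o[cH:2][cH:7][cH:8][cH:4]1.CC(=O)[C:3](C)=[CH2:5]`

Notes for later. Two bonds have to be made here, C4-C3 and C2-C5, and no bond breaks as drawn. The reaction: `O=c1o[cH:2][cH:7][cH:8][cH:4]1.CC(=O)[C:3](C)=[CH2:5]>>CC(=O)[C@:3]1(C)[C@H:4]2C(=O)O[C@H:2]([CH:7]=[CH:8]2)[CH2:5]1`. The step drawn here, read from left to right, is a Diels-Alder reaction of a 2-pyrone with an alkene.

Reading the labels, the pyrone ring has six atoms. C2 is the ring carbon bonded to the ring oxygen, C4 is the ring carbon bonded to the carbonyl carbon, and C7 and C8 lie between them. On the alkene, C5 is the methylene end with its two hydrogens, and C3 carries the methyl group and the acetyl group. So C2 pairs with the methylene end, and C4 pairs with the carbon that holds both substituents.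

The rest of the bookkeeping comes from the product drawing. C3-C5 drops to a single bond, C8-C7 rises to a double bond, and C7-C2 and C4-C8 drop to single bonds. The ring oxygen stays on C2 and the carbonyl carbon stays on C4, and that ester group now links these two atoms as a bridge. C2, C5, C3, C4, C8 and C7 make up a closed ring.

Two conventions for everything below. Unless something else is named, an energy here is an electronic energy at B3LYP-D3(BJ)/def2-SVP in the gas phase and a barrier is counted from the complex of the two partners. By bond order is meant the Wiberg bond order in the IAO basis.

The atoms to watch are C2 facing C5, and C4 facing C3. 2% of the way along the stretch of the path in which the bonds change, the electronic energy at B3LYP-D3(BJ)/def2-SVP in the gas phase lies 8.0 kcal/mol above the complex of the two partners; C4-C3 measures 2.95 Å (bond order 0.03), C2-C5 measures 2.51 Å (0.08).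

Where does the transition state lie? The transition state lies at 36% of the stretch of the path in which the bonds change.

How high is it? The saddle point stands at a 20.1 kcal/mol barrier at B3LYP-D3(BJ)/def2-SVP in the gas phase, in electronic energy, above the complex of the two partners. Right beside it goes a 23.0 kcal/mol barrier at ωB97M-V/def2-TZVP//B3LYP-D3(BJ)/def2-SVP in the gas phase, in electronic energy, above the complex of the two partners.

Which of C2-C5 and C4-C3 has come further at that saddle point? C2-C5 is further along than C4-C3 at the transition state.

And how far have the two forming bonds come as a pair? At the transition state the two forming bonds stand, on average, at 37% of their change in bond order; under 40% counts as early and over 60% as late, so it is early; the per cent of the stretch measures something else, the place on the way.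

The transition state has the s-cis shape: the oxygen of the non-reacting carbonyl group on C3 stands on the same side of its bond to C3 as the double bond C3-C5.

Do the two new bonds change together or one after the other? Along the path C2-C5 changes before C4-C3. C2-C5 has made half of its change by 35% of the stretch of the path in which the bonds change, and C4-C3 has made half of its change by 62% of that stretch. Along the path the bonds change in one stage.

Now back to C4-C3 and C2-C5. 98% of the way along the stretch of the path in which the bonds change, the electronic energy at B3LYP-D3(BJ)/def2-SVP in the gas phase lies 7.1 kcal/mol below the complex of the two partners; C4-C3 measures 1.74 Å (bond order 0.82), C2-C5 measures 1.54 Å (0.97). From the point at 98% of that stretch the energy has 6.9 kcal/mol yet to fall to the minimum at the product end of the path. The calculation gives a -14.0 kcal/mol reaction energy at B3LYP-D3(BJ)/def2-SVP in the gas phase, in electronic energy, between the minima at the two ends of the path. This step's reaction energy is better taken from ωB97M-V/def2-TZVP, which on the same geometries gives -22.1 kcal/mol.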